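Which bonds change in the step `COC(=O)[C:4]1=[C:3](c2ccc(Br)cc2)[C@H:8]2O[C@@H:5]1[CH:9]=[CH:6]2>>COC(=O)[C:4]#[C:3]c1ccc(Br)cc1.o1[cH:8][cH:6][cH:9][cH:5]1`, what barrier does the calculation give for it, and where does that step stand among its class?

In the reactant `COC(=O)[C:4]1=[C:3](c2ccc(Br)cc2)[C@H:8]2O[C@@H:5]1[CH:9]=[CH:6]2` the methyl ester group sits on C4 and the para-bromophenyl group on C3.

The step drawn here, read from left to right, is a retro-Diels-Alder loss of an alkyne from a 7-oxanorbornadiene to a furan.

C3 and C4 are the two carbons of the substituted double bond, and neither bears a hydrogen. C3 is bonded to the bridgehead C8, and C4 is bonded to the bridgehead C5. Each bridgehead bears one hydrogen, and a single oxygen bridges C8 and C5. The other double bond of the bicycle lies between C6 and C9, each of which bears one hydrogen; C6 is bonded to C8 and C9 is bonded to C5. The carbons C3, C4, C5, C9, C6 and C8 make up a six-membered ring, and the oxygen bridge closes two five-membered rings on it, one through C3 and C4, the other through C6 and C9.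

Read from left to right, C8-C3 breaks and C5-C4 breaks. C4-C3 rises to a triple bond, which gives the alkyne `COC(=O)[C:4]#[C:3]c1ccc(Br)cc1`, with the ester group on C4 and the para-bromophenyl group on C3. C8-C6 and C9-C5 each rise to a double bond and C6-C9 drops to a single bond, which leaves the furan `[cH:9]1[cH:6][cH:8]o[cH:5]1`: a five-membered ring of the oxygen, C8, C6, C9 and C5, with one hydrogen on each of the four carbons.

On geometries from B3LYP-D3(BJ)/def2-SVP throughout: electronic energies in the gas phase, with barriers from the reactant at its lowest located minimum.

The barrier of this step: 37.5 kcal/mol at M06-2X/def2-TZVP; 41.4 kcal/mol at ωB97M-V/def2-TZVP; the move, +3.9 kcal/mol.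

Of its class 193 steps are computed alike: for them that move has a median of +3.8 kcal/mol, and eight of ten lie between +3.3 kcal/mol and +4.4 kcal/mol: this step lies inside that span.

A next step of this class computed alike: its barrier at M06-2X/def2-TZVP plus the class's median, give or take 0.6 kcal/mol, is what to expect at ωB97M-V/def2-TZVP: it held in eight of ten or more of these steps.

For this step the sum is 41.3 kcal/mol and the barrier at ωB97M-V/def2-TZVP 41.4 kcal/mol: 0.1 kcal/mol apart, within the allowance; with nothing added the two barriers lie 3.9 kcal/mol apart; this step is one of the 193 steps counted.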